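`[Pd+:1]<-1<-2([c:5]3ccc4c([nH]cc4/C=N/NS(c4ccc(cc4)OC)(=O)=O)c3)(<-[CH:2](=[CH2:3]2)C#N)<-[P:6](CCC[P:4]1(C)C)(C)C`

Next to the metal Pd1 sit C5, an aryl carbon of an indole carrying a sulfonyl hydrazone, the alkene C2-C3 of acrylonitrile, held side-on, and the phosphorus atoms P4 and P6: `[Pd+:1]<-1<-2([c:5]3ccc4c([nH]cc4/C=N/NS(c4ccc(cc4)OC)(=O)=O)c3)(<-[CH:2](=[CH2:3]2)C#N)<-[P:6](CCC[P:4]1(C)C)(C)C>>[Pd+:1]<-1<-23(<-[P:6](C)(C)CCC[P:4]1(C)C)<-[c:5]1([CH2:3][C@@H:2]3C#N)[cH]2c2[nH]cc(/C=N/NS(=O)(c3ccc(OC)cc3)=O)c2cc1`. As drawn, the step is an insertion of an alkene into a bond between cationic palladium and an aryl carbon. In the drawing C5-C3 forms while Pd1-C3 breaks and Pd1-C5 loosens. The origin of both geometries and energies is a neural network potential named OrbMol v2. The ligands on Pd1 at the start include bis(dimethylphosphino)propane. This is a single step of the cycle, from a complex taken as already formed. The whole is a cation with one charge, treated without a counterion.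

The forecaster saw the drawing, the kind of step, the method and a note on the starting form, but no number. The forecaster took the metal as a strong electrophile that held the electron-poor alkene only weakly, and with aryl and alkene already neighbours it saw little reorganisation ahead, leaving the barrier to the migration itself. It judged that the aryl could carry its pi system over to C3, a cheap path compared with that of an alkyl, and noted that C3 was the unsubstituted end of the alkene. The nitrile, it reasoned, pulled down the acceptor orbital of the alkene and helped the new metal-carbon bond at C2. It expected the wide bite of the diphosphine to press aryl and alkene together, and P6 to gain some relief as C5 moved away. It judged that the remote indole and sulfonyl hydrazone only enriched the aryl somewhat. It reasoned that trading a pi bond for a carbon-carbon sigma bond, with the arene returning to fill the vacant site, promised a clearly exothermic step, by about as much as the barrier. It expected the saddle to be early to central, with the aryl still bridged between the metal and C3 and its bond to the metal only slightly stretched.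

Now to the calculation, starting with the bond being made. In the starting form C5-C3 is 2.63 Å, at the top of the barrier 2.10 Å, in the final form 1.52 Å. The guess of 2.03 Å for C5-C3 in the transition state proved 0.07 Å too short. In the starting form Pd1-C5 is 2.05 Å, at the top of the barrier 2.13 Å. The guess of 2.09 Å for Pd1-C5 in the transition structure proved 0.04 Å too short. Pd1-C3 is 2.36 Å in the starting form, 2.32 Å at the top of the barrier and 2.71 Å in the final form. Around these sit the other contacts of the metal. Pd1-C2 is 2.15 Å at the top of the barrier and 2.08 Å in the final form. C2-C3 is 1.36 Å in the starting form, 1.42 Å at the top of the barrier and 1.53 Å in the final form. Pd1-P6 is 2.38 Å in the starting form, 2.31 Å at the top of the barrier and 2.25 Å in the final form. Pd1-P4 passes from 2.30 Å in the starting form to 2.32 Å at the top of the barrier and to 2.36 Å in the final form. In the starting form the angle P6-Pd1-P4 is 90°, at the top of the barrier 90°, in the final form 92°. The ring that moved stays on Pd1 at the end, side-on through C5 and its neighbour.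

OrbMol v2 imitates ωB97M-V/def2-TZVPD; a small network taught at that level on like steps corrected the electronic energies. At the start C5 stands across Pd1 from P6, at the end C2 from P4, and no rearranged form was computed. At the start the alkene already lies near the plane of the other ligands, and the cost of turning it from an upright form is not counted. Barriers are counted from the starting form, in gas-phase electronic energy. The path passes over a saddle point 3.0 kcal/mol above the start. The barrier rests on one initial conformer. The guess for the barrier, 14.0 kcal/mol, was 11.0 kcal/mol too high. The step ends 29.5 kcal/mol below its start. The guess for the end minus the start, -14.0 kcal/mol, turned out 15.5 kcal/mol too high.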